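`CO[C:2]([O:8][CH2:6][C:4](OC(C)(C)C)=[CH2:1])=[S:5]`

C2 carries a methoxy group, a double bond to S5 and a single bond to O8, and O8 is joined to the methylene carbon C6, which is joined to C4. C4 bears a tert-butoxy group and a double bond to the terminal methylene carbon C1. The reaction as drawn is `CO[C:2]([O:8][CH2:6][C:4](OC(C)(C)C)=[CH2:1])=[S:5]>>CO[C:2](=[O:8])[S:5][CH2:1][C:4](OC(C)(C)C)=[CH2:6]`. The step drawn here, read from left to right, is a concerted [3,3] rearrangement of an O-allylic thiono compound to the S-allylic thiolo compound. The reactant is an open chain in which S5, C2, O8, C6, C4 and C1 are linked in that sequence, with sulfur at one end and the terminal methylene at the other. S5-C1 forms between those two ends, and O8-C6 breaks. C2-O8 rises to a double bond and S5-C2 drops to a single bond; C6-C4 rises to a double bond and C4-C1 drops to a single bond. The product is an isomer of the reactant in which S5 bridges the carbonyl carbon C2 and the methylene carbon C1, and C6 is now the terminal methylene on C4. Barriers from the reactant at its lowest located minimum, in electronic energy, in the gas phase, on geometries optimised at B3LYP-D3(BJ)/def2-SVP. This step's numbers are for its chair transition state. Between B3LYP/def2-SVP and B3LYP-D3(BJ)/def2-SVP this step's barrier moves by -0.8 kcal/mol: from 28.9 kcal/mol to 28.1 kcal/mol. In its class, 201 steps computed alike, the same change comes to -2.2 kcal/mol in the median and to between -3.5 kcal/mol and -1.0 kcal/mol in eight of ten: this step lies over the upper end of that span. The barrier at B3LYP-D3(BJ)/def2-SVP of a next step computed alike is estimated by its barrier at B3LYP/def2-SVP with the class's median added, give or take 1.3 kcal/mol: of the steps counted, eight of ten or more bear that out. Taken as it is, this step's barrier at B3LYP/def2-SVP misses the one at B3LYP-D3(BJ)/def2-SVP by 0.8 kcal/mol; with the median added it reads 26.7 kcal/mol and misses by 1.4 kcal/mol: outside the allowance; on this step the median added makes the miss larger, not smaller. This step belongs to the 201 steps counted.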